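In `C[S@@:8](=[O:2])[C:7](C)(C)[CH2:9]CC(F)F>>C[S:8][OH:2].C[C:7](C)=[CH:9]CC(F)F`, S8 carries O2 and a methyl group, C7 carries two methyl groups, and C9 carries H9, a second hydrogen and a methylene group that leads to a difluoromethyl end. The step drawn here, read from left to right, is a sulfoxide syn elimination. The reactant is one molecule, a sulfoxide drawn with a defined configuration at S8, in which C7 links S8 to C9. H9 passes from C9 to O2: the H9-C9 bond breaks and the H9-O2 bond forms. The C7-S8 bond also breaks, and the one molecule becomes two products. One product is a sulfenic acid, in which O2 bears the former H9 and is joined to S8 by a single bond, where the reactant has a double bond. S8 is no longer a stereocentre in this product. The other product is an alkene: C9-C7 rises to a double bond, and C9 bears one hydrogen. The structures are the gas-phase ones throughout, and a solvent model is laid on them in single-point calculations; barriers are heights above the reactant at its lowest located minimum; the barriers told here are electronic energies, all at B3LYP-D3(BJ)/def2-SVP. For this step the calculation gives a barrier of 21.6 kcal/mol in the gas phase and of 22.7 kcal/mol in a conductor-like polarizable continuum model of toluene: a change of +1.1 kcal/mol. In the class as counted, 127 steps, eight of ten shifts lie from +0.4 kcal/mol to +1.6 kcal/mol, around a median of +1.1 kcal/mol; this step belongs to those counted and lies within that span. For a further step that belongs to this class, its barrier in the gas phase plus 1.1 kcal/mol stands for the one in the conductor-like model of toluene; the margin that goes with the estimate is 0.7 kcal/mol, the farthest that the span runs from its median; the margin is as wide as the shift scatters in the class and says nothing of a model's accuracy; at 0.7 kcal/mol the margin is over half of the median's 1.1 kcal/mol: the rule says which way the barrier shifts rather than how far. For the step at hand, 21.6 kcal/mol plus 1.1 kcal/mol gives 22.7 kcal/mol, the very value computed in the conductor-like model of toluene, to the tenth; with nothing added the gap would be 1.1 kcal/mol. B3LYP-D3(BJ)/def2-SVP puts this step's gas-phase barrier too low: on the same geometries ωB97M-V/def2-TZVP gives 33.7 kcal/mol.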